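The bonds to be made in `[CH:4]#[N+:5][CH2-:7].CC(=O)N(C)[C:1](C)=[CH2:9]>>CC(=O)N(C)[C@@:1]1(C)[CH2:7][N:5]=[CH:4][CH2:9]1` are C4-C9 and C7-C1, and in the same step C9-C1 drops to a single bond. As drawn, from left to right, this step is a 1,3-dipolar cycloaddition of a nitrile ylide to an alkene. The ylide `[CH:4]#[N+:5][CH2-:7]` is a chain of three heavy atoms with N5 in the middle. C4, at one end, bears one hydrogen and is drawn with a triple bond to N5, which carries the formal positive charge. C7, at the other end, is a methylene carbon with two hydrogens, singly bonded to N5, and it carries the formal negative charge. Neither end has a substituent beyond these hydrogens. The alkene `CC(=O)N(C)[C:1](C)=[CH2:9]` has two unlike ends. C9 is a terminal methylene carbon with two hydrogens. C1 has no hydrogen: it bears a methyl group and the nitrogen of an amide, and that nitrogen in turn carries a methyl group and an acetyl group. The pairing as drawn joins the ylide's end C4 to the methylene end C9 of the alkene, and the ylide's methylene end C7 to the substituted carbon C1. The product `CC(=O)N(C)[C@@:1]1(C)[CH2:7][N:5]=[CH:4][CH2:9]1` is a neutral five-membered ring made of C1, C7, N5, C4 and C9, with a double bond between N5 and C4 in place of the drawn triple bond. In it C1 is a quaternary stereocentre bearing the methyl group, the amide nitrogen, C7 and C9; C7 and C9 are ring methylene groups; C4 keeps its one hydrogen, and N5 bears none. Gas phase, electronic energies, barriers from the separated molecules; the geometries come from B3LYP-D3(BJ)/def2-SVP. This step's barrier is 7.8 kcal/mol at B3LYP-D3(BJ)/def2-SVP and 11.0 kcal/mol at ωB97M-V/def2-TZVP: it moves by +3.2 kcal/mol. Of its class 104 steps are computed alike: for them that move has a median of +2.7 kcal/mol, and eight of ten lie between +2.2 kcal/mol and +3.2 kcal/mol: this step lies at the upper edge of that span. Add the class's median to a barrier at B3LYP-D3(BJ)/def2-SVP: in eight of ten or more of these steps the sum lay within 0.5 kcal/mol of the barrier at ωB97M-V/def2-TZVP; on a next step of the class allow for as much. On this step itself 7.8 kcal/mol with the median added gives 10.5 kcal/mol, 0.5 kcal/mol from the 11.0 kcal/mol at ωB97M-V/def2-TZVP: within that allowance; with nothing added the two barriers lie 3.2 kcal/mol apart; this step is one of the 104 steps counted.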